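In `C/[CH:4]=[S+:5]/[O-:6].O=C(C1CC1)[CH:9]=[CH2:1]>>C[C@H:4]1[S:5][O:6][C@H:9](C(=O)C2CC2)[CH2:1]1`, the bonds to be made are C4-C1 and O6-C9; as drawn, no bond breaks, and the double bonds C4-S5 and C1-C9 each drop to a single bond. As drawn, from left to right, this step is a 1,3-dipolar cycloaddition of a sulfine (a thiocarbonyl oxide) to an alkene. The sulfine is `C/[CH:4]=[S+:5]/[O-:6]`, and its reacting unit is the three-atom chain C4, S5 and O6. C4 carries a methyl group and one hydrogen and is double-bonded to S5. S5 holds the formal positive charge, and O6, singly bonded to S5, holds the formal negative charge. The alkene is `[CH2:1]=[CH:9]C(=O)C1CC1`, a ketone with a vinyl group on one side of the carbonyl carbon and a cyclopropyl ring on the other. Within the vinyl group, C9 is the inner carbon: it carries one hydrogen and is attached directly to the carbonyl carbon. C1 is the methylene end, with two hydrogens and no other substituent. The sulfine reacts through its ends, C4 and O6, and the alkene through C1 and C9: C4 meets the unsubstituted end, and O6 meets the carbon that carries the ketone group. The carbonyl group and the cyclopropyl ring stand outside the reacting atoms, and none of their bonds changes. The product `C[C@@H:4]1[CH2:1][C@@H:9](C(=O)C2CC2)[O:6][S:5]1` has a new five-membered ring of C4, S5, O6, C9 and C1, with sulfur and oxygen adjacent and no formal charge on either. C4 now bears the methyl group, a hydrogen, S5 and C1; C9 bears the ketone group, a hydrogen, O6 and C1; C1 is a ring methylene between them. Barriers from the separated molecules, in electronic energy, in the gas phase, on geometries optimised at B3LYP-D3(BJ)/def2-SVP. This step's barrier is 4.2 kcal/mol at B3LYP-D3(BJ)/def2-SVP and 12.4 kcal/mol at B3LYP-D3(BJ)/def2-TZVP: it moves by +8.2 kcal/mol. For that change the class's median is +9.3 kcal/mol over 423 steps computed alike; eight of ten lie between +7.8 kcal/mol and +11.0 kcal/mol; this step lies inside that span. What to allow for on a next step of this class computed alike: 1.7 kcal/mol around the barrier at B3LYP-D3(BJ)/def2-SVP with the class's median added, as in eight of ten or more of these steps. For this step too the sum came within the allowance: 13.5 kcal/mol, 1.1 kcal/mol from its barrier at B3LYP-D3(BJ)/def2-TZVP.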